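Two bonds have to be made in `O=[C:4]=[C:1](F)F.CC(C)([N+](=O)[O-])[C:8]#[CH:7]>>CC(C)([N+](=O)[O-])[C:8]1=[CH:7][C:1](F)(F)[C:4]1=O`: C1-C7 forms, and C4-C8 forms. Nothing is broken outright. C1-C4 drops to a single bond, and C8-C7, drawn triple on the left, is drawn double on the right.

What do the labels put where? C1 and C4 are the two carbons of `O=[C:4]=[C:1](F)F`: C1 carries the two fluorines and C4 carries the oxygen. C7 and C8 are the two triply bonded carbons of `[CH:7]#[C:8]C(C)(C)[N+](=O)[O-]`: C7 carries the hydrogen, and C8 carries the carbon that bears the nitro group and two methyl groups. C1 is joined to C7 and C4 to C8, so a ring closes. The product as drawn has a four-membered ring, and that ring holds the carbonyl group and the carbon-carbon double bond.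

The step drawn here, read from left to right, is a [2+2] cycloaddition of a ketene with an alkyne to a cyclobutenone.

Where was the path located, and how high is the barrier there? The saddle point and the minima on both sides were optimised at B3LYP-D3(BJ)/def2-SVP in the gas phase, and each other level named below is a single point on those geometries. Unless something else is named, barriers are counted from the separated molecules and given in electronic energy, in the gas phase, at B3LYP-D3(BJ)/def2-SVP. For this step the calculation gives a barrier of 3.5 kcal/mol at B3LYP-D3(BJ)/def2-SVP in the gas phase, in electronic energy, above the separated molecules. The step as a whole carries a -75.7 kcal/mol reaction energy at B3LYP-D3(BJ)/def2-SVP in the gas phase, in electronic energy, between the separate, relaxed molecules of the two sides.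

What barrier stands at M06-2X/6-31G(d), on the same geometries? On those geometries the calculation returns a barrier of 5.0 kcal/mol at M06-2X/6-31G(d)//B3LYP-D3(BJ)/def2-SVP in the gas phase, in electronic energy, above the separated molecules. In electronic energy in the gas phase, the change from B3LYP-D3(BJ)/def2-SVP to M06-2X/6-31G(d)//B3LYP-D3(BJ)/def2-SVP raises the barrier, counted from the separated molecules, by 1.5 kcal/mol. For the two sides of the step, the same geometries carry a -79.1 kcal/mol reaction energy at M06-2X/6-31G(d)//B3LYP-D3(BJ)/def2-SVP in the gas phase, in electronic energy, between the separate, relaxed molecules of the two sides.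

Then comes ωB97X-D/6-311+G(d,p), and the same two questions are put to it. On the same geometries it yields a barrier of 8.3 kcal/mol at ωB97X-D/6-311+G(d,p)//B3LYP-D3(BJ)/def2-SVP in the gas phase, in electronic energy, above the separated molecules. Across the step it has a -77.3 kcal/mol reaction energy at ωB97X-D/6-311+G(d,p)//B3LYP-D3(BJ)/def2-SVP in the gas phase, in electronic energy, between the separate, relaxed molecules of the two sides. In electronic energy in the gas phase, the change from B3LYP-D3(BJ)/def2-SVP to ωB97X-D/6-311+G(d,p)//B3LYP-D3(BJ)/def2-SVP raises the barrier, counted from the separated molecules, by 4.8 kcal/mol.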